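Start with what the drawing shows. In the ring `CO[c:1]1[cH:2][cH:9]oc(=O)[cH:5]1`, a methoxy group sits on C1, C5 stands next to the carbonyl carbon, and C9 stands next to the ring oxygen. The alkyne `CO[C:6]#[C:3]C` has a methoxy group on C6 and a methyl group on C3. Here is the step as drawn: `CO[c:1]1[cH:2][cH:9]oc(=O)[cH:5]1.CO[C:6]#[C:3]C>>CO[C:1]1=[CH:2][C@H:9]2OC(=O)[C@@H:5]1[C:6](OC)=[C:3]2C`.

The step drawn here, read from left to right, is a Diels-Alder reaction of a 2-pyrone with an alkyne.

Two bonds form, C5-C6 and C9-C3, and a new ring closes. On the ring of the starting material, C1-C2 rises to a double bond, while C5-C1 and C2-C9 each drop to a single bond. The triple bond C6-C3 ends up drawn as a double bond.

What would a chemist make of these substituents? The forecaster reasoned that the methoxy group on C6 pushed electrons through the triple bond onto C3. It reasoned that the ring carbonyl left C9 electron-poor. From that match it expected C9-C3 to change before C5-C6. Both bonds should form in a single event through one transition state, so the path should run in one stage. The forecaster thought an alkyne a poorer partner than an alkene. It reasoned that the match between the two partners would lower the cost of the climb. The transition state should be central, since the reaction should release a moderate amount of energy.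

Now the calculation. What follows is electronic energy at B3LYP-D3(BJ)/def2-SVP in the gas phase wherever nothing else is named, with each barrier counted from the complex of the two partners. By bond order is meant the Wiberg bond order in the IAO basis.

Watch the carbons C5, C6, C9 and C3 on the way up: at 23% of the stretch of the path in which the bonds change the electronic energy at B3LYP-D3(BJ)/def2-SVP in the gas phase is 28.4 kcal/mol above the complex of the two partners, with C5-C6 at 2.55 Å (bond order 0.12), C9-C3 at 2.24 Å (0.22).

Where does the transition state lie? The transition state lies at 37% of the stretch of the path in which the bonds change.

The climb to that transition state comes out as a 33.8 kcal/mol barrier in electronic energy above the complex of the two partners at ωB97M-V/def2-TZVP//B3LYP-D3(BJ)/def2-SVP in the gas phase. The path itself carries a 31.3 kcal/mol barrier in electronic energy above the complex of the two partners at B3LYP-D3(BJ)/def2-SVP in the gas phase. The blind forecast of 23.0 kcal/mol for the barrier in electronic energy above the complex of the two partners at B3LYP-D3(BJ)/def2-SVP in the gas phase lies 8.3 kcal/mol under the calculated value.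

Its place on the way: the blind forecast that the transition state would be central does not hold: judged by how far the bond changes have come at the transition state, 34% on average (under 40% early, over 60% late), the transition state is early; the per cent of the stretch says where it lies on the way, which is another measure.

Do C9-C3 and C5-C6 change together or one after the other? At the transition state, C9-C3 is further along than C5-C6. As for the sequence along the path, the blind forecast that C9-C3 would change before C5-C6 along the path has the numbers leaning its way: they put C9-C3 ahead, though not by enough on every measure for a firm call. The forecast that the path would run in one stage holds: the path runs in one stage.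

Now look again at C5-C6 and C9-C3: at 73% of the stretch of the path in which the bonds change the electronic energy at B3LYP-D3(BJ)/def2-SVP in the gas phase is 8.7 kcal/mol above the complex of the two partners, with C5-C6 at 2.02 Å (bond order 0.65), C9-C3 at 1.66 Å (0.87).

The point at 73% of that stretch is not the path's end: its energy stands 35.2 kcal/mol above the minimum at the product end of the path. The step as a whole carries a reaction energy of -26.5 kcal/mol in electronic energy between the minima at the two ends of the path at B3LYP-D3(BJ)/def2-SVP in the gas phase.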